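At first sight of the two structures the forecaster reasoned that a ketene was meeting an aldehyde and that a four-membered lactone should close. Partner A is `O=[C:8]=[CH:7]F`, which bears C7 and C8, and partner B is `[O:9]=[CH:4]C1CCC1`, which bears C4 and O9. C7 carries the fluorine and C4 carries the cyclobutyl group. Two bonds form, C7-C4 and C8-O9.

What could be inferred from that much? The forecaster reasoned that O9 would add through a lone pair to the central ketene carbon C8. It reasoned that C7 would act as a nucleophile toward C4. The fluorine on C7 was thought to reduce that nucleophilicity, which should leave C7-C4 long at the saddle point. The forecaster expected C8-O9 to be the shorter of the two there.

The height of the barrier called for a separate argument. The forecaster argued that the path would need a twisted approach and considerable charge separation. It reasoned that both demands should show up in the barrier. The place of the saddle point on the path was a further matter. The forecaster reasoned that the reaction should release energy, since two sigma bonds would form from two pi bonds. It concluded that the transition state should be early, since C7-C4 would still be far from formed.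

Each of these claims needs a number of its own. Any height needs a convention, and here energies are given in electronic energy at PBE0-D3(BJ)/def2-SVP//B3LYP-D3(BJ)/def2-SVP in the gas phase, unless something else is named, and a barrier is counted from the separated molecules. What does the step release overall? The calculation sets it at a -53.9 kcal/mol reaction energy in electronic energy between the separate, relaxed molecules of the two sides at PBE0-D3(BJ)/def2-SVP//B3LYP-D3(BJ)/def2-SVP in the gas phase. Is there an intermediate to reckon with along the way? The path has a single stage.

Which pairing of frontier orbitals is the narrower one? The gap from the HOMO of partner A to the LUMO of partner B at B3LYP-D3(BJ)/def2-SVP, 5.7 eV, is larger than the gap from the HOMO of partner B to the LUMO of partner A at B3LYP-D3(BJ)/def2-SVP, 4.6 eV.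

What, then, does the climb cost each partner, and what comes back from their contact? The 17.2 kcal/mol of electronic energy to distort partner A, the 3.6 kcal/mol of electronic energy to distort partner B and the electronic interaction energy of -14.4 kcal/mol between them add up to the barrier of 6.4 kcal/mol in electronic energy above the separated molecules at B3LYP-D3(BJ)/def2-SVP in the gas phase. That split belongs to one functional, and the height to be judged belongs to another. For that height the calculation arrives at a 4.7 kcal/mol barrier in electronic energy above the separated molecules at PBE0-D3(BJ)/def2-SVP//B3LYP-D3(BJ)/def2-SVP in the gas phase. The blind forecast of 28.0 kcal/mol for the barrier in electronic energy above the separated molecules at PBE0-D3(BJ)/def2-SVP//B3LYP-D3(BJ)/def2-SVP in the gas phase came out 23.3 kcal/mol too high.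

A barrier says nothing yet about the geometry, so the distances have to be asked for one at a time. How long is the carbon-carbon contact? The optimised structure has C7-C4 measuring 2.49 Å at the transition state. The forecast of 2.25 Å for C7-C4 came out 0.24 Å too short. And the carbon-oxygen contact? The same structure has C8-O9 measuring 1.75 Å. The forecast of 1.75 Å for C8-O9 came out exactly right, which counts as a hit.

Distances alone leave open how much bonding is present, and that needs a measure of its own. Bond orders are Wiberg bond orders in the IAO basis and charges are IAO charges, at B3LYP-D3(BJ)/def2-SVP. The two new contacts carry a C7-C4 bond order of 0.21 at the transition state and a C8-O9 bond order of 0.46. What of the two bonds that lose order? They stand at a C7-C8 bond order of 1.39 and a C4-O9 bond order of 1.49.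

How far along the way to the product does that put the new bonds? C7-C4 has covered 22% of the way to its product bond order, and C8-O9 has covered 40% of the way to its product bond order. On average the two forming bonds stand at 31% of their change in bond order. How evenly do the two share the work? The calculation assigns a synchronicity of 0.71 at the transition state. That leaves the place of the saddle point on the path. The blind forecast that the transition state would be early holds: the transition state is early. On the same geometries the more reliable ωB97M-V/def2-TZVP gives this step a barrier of 10.5 kcal/mol and a reaction energy of -46.4 kcal/mol.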